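In `[H]/N=C(\N)[N:1]=[C:9]=O` the reacting nitrogen N1 and carbon C9 are neighbours in an isocyanate unit. N1 is bonded on its other side to a carbon that carries an amino group and an imino group, and C9 carries a terminal oxygen by a double bond. The partner is the hydrogen molecule, `[H][H]`. In the product `[H]/N=C(\N)[NH:1][CH:9]=O` each of the two hydrogen atoms sits on a different heavy atom. Read from the drawings, C9-Ha forms, N1-Hb forms, Hb-Ha breaks, and N1-C9 drops to a single bond. The reacting atoms form a ring of four atoms at the transition state. Three questions arise. How stretched is the hydrogen molecule at the saddle point? How close have Ha and Hb come to C9 and N1? How does the breaking bond compare with the two forming ones?

The RGD1 data set reports no path followed from this saddle point at a DFT level; it assigned the saddle point to this reaction with a trained classifier. The saddle point and the energies are the set's: electronic energies at B3LYP-D3/TZVP in the gas phase, each side as the set optimised it, each molecule on its own. Ours, at B3LYP-D3(BJ)/def2-SVP on the set's geometries, are the bond orders (Wiberg, IAO basis) and the IAO charges.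

The optimised saddle point has C9-Ha at 1.47 Å and N1-Hb at 1.40 Å and Hb-Ha at 0.98 Å at the transition state. Distances alone do not give each bond's share of its change, which the bond orders supply. For the breaking bond, Hb-Ha has made 65% of its change in bond order. For the two forming bonds, C9-Ha has made 43% of its change in bond order, and N1-Hb has made 35% of its change in bond order. Set against the carbon-hydrogen bond, at the transition state, Hb-Ha is further along than C9-Ha, and set against the nitrogen-hydrogen bond, at the transition state, Hb-Ha is further along than N1-Hb. The bond between the two heavy atoms shows an N1-C9 bond order of 1.50 at the transition state. Which side does the saddle point look like? By the computed shares, the three forming and breaking bonds have made 48% of their change in bond order on average, and the transition state is central.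

How high is the climb for this four-membered arrangement? The calculation finds a barrier of 62.0 kcal/mol above the separate reactants. The comparison of the two sides comes out as a reaction energy of -28.3 kcal/mol. For the way back, the loss of the hydrogen molecule from the formamide unit of the product has a reverse barrier above the product that comes to 90.3 kcal/mol.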